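What lay before the forecaster was the drawn structures, the bonds that change, the level and the medium, and no number from any calculation. The reaction is `CN(C)/[CH:2]=[CH:6]/C#N.C[C:7](=[O:10])[O:5][OH:9]>>CN(C)[C@@H:2]1[C@@H:6](C#N)[O:9]1.C[C:7]([OH:10])=[O:5]`. To fix the names, partner A is `CN(C)/[CH:2]=[CH:6]/C#N`, which bears C2 and C6, and partner B is `C[C:7](=[O:10])[O:5][OH:9]`, which bears O5, C7, H9, O9 and O10.

What must happen can be read from the drawing. C2-O9 forms and C6-O9 forms, so a three-membered ring closes in the product. O9-O5 breaks. The hydrogen changes its place: O9-H9 breaks and H9-O10 forms, and acetic acid is what remains of the second molecule.

How high did the forecaster think the climb would be? The forecaster reasoned that the dimethylamino group on C2 would push electron density through the double bond toward the cyano group on C6. It reasoned that the peracid would act as an electrophilic donor of oxygen, and that the barrier should therefore come out below that of an unactivated alkene.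

What did it think of the saddle point? The forecaster expected an early transition state, because it thought the alkene nucleophilic and the peracid an efficient oxidant. It expected O9-O5 to be stretched only a little and the transfer of the hydrogen to be scarcely begun. The forecaster pictured H9 still sitting on O9 with only slight lengthening, and it pictured the way from H9 to O10 as a tightened contact.

Where is the hydrogen at the saddle point? The optimised structure has O9-H9 measuring 0.99 Å at the transition state, against O9-H9 measuring 0.99 Å at the reactant end of the path. For this bond, the blind forecast of 1.02 Å for O9-H9 at the transition state is 0.03 Å longer than the calculated value and counts as a hit.

How close has the carbonyl oxygen come? The same geometry shows H9-O10 measuring 1.69 Å, and the acid at the end has H9-O10 measuring 0.99 Å at the product end of the path. The blind forecast of 1.65 Å for H9-O10 at the transition state is 0.04 Å shorter than the calculated value and counts as a hit.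

What of the heavy atoms? Around O9 the computed distances are C6-O9 measuring 2.05 Å and C2-O9 measuring 2.41 Å, while the peroxide link stands with O9-O5 measuring 1.83 Å.

How far have the bonds come? A word on the measures: the bond orders are of Wiberg's kind, in the IAO basis and the charges are IAO charges, at B3LYP-D3(BJ)/def2-SVP. By these, O9-O5 has covered 47% of the way to its product bond order at the transition state, and C6-O9 has covered 36% of the way to its product bond order. O9-O5 has thus gone further than the small stretch that the forecaster expected. Over the whole set, the several forming and breaking bonds have made 22% of their change in bond order on average. As to the place of the saddle point on the path, the blind forecast that the transition state would be early holds: the transition state is early.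

What does it cost to get there? The convention comes next: energies are given in electronic energy at PBE0-D3(BJ)/def2-TZVP//B3LYP-D3(BJ)/def2-SVP in the gas phase, unless something else is named, and a barrier is counted from the separated molecules. Splitting the climb between the two molecules, the 2.7 kcal/mol of electronic energy to distort partner A, the 27.1 kcal/mol of electronic energy to distort partner B and the electronic interaction energy of -22.0 kcal/mol between them add up to the barrier of 7.8 kcal/mol in electronic energy above the separated molecules at B3LYP-D3(BJ)/def2-SVP in the gas phase. The calculation ends with a barrier in electronic energy above the separated molecules at PBE0-D3(BJ)/def2-TZVP//B3LYP-D3(BJ)/def2-SVP in the gas phase that comes to 14.3 kcal/mol. On the height, the blind forecast of 12.0 kcal/mol for the barrier in electronic energy above the separated molecules at PBE0-D3(BJ)/def2-TZVP//B3LYP-D3(BJ)/def2-SVP in the gas phase lies 2.3 kcal/mol under the calculated value.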